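`CC[N:7]=[N+:6]=[N-:9].COC(=O)CC[C:4]#[CH:8]>>CC[n:7]1[n:6][n:9][cH:8][c:4]1CCC(=O)OC`

`CC[N:7]=[N+:6]=[N-:9].COCC[C:4]#[CH:8]>>CC[n:7]1[n:6][n:9][cH:8][c:4]1CCOC`

As drawn, from left to right, either reaction is a 1,3-dipolar cycloaddition of an azide to an alkyne.

Same in both: the azide is ethyl azide, a chain N7, N6, N9 with the ethyl group on N7, and the alkyne is terminal, with a hydrogen on C8 and a methylene on C4. The bond changes are shared too. Two bonds form, N7-C4 and N9-C8, and these close a ring of five atoms: N7, N6, N9, C8, C4. No bond breaks as drawn. N7-N6 and N6-N9, both drawn double in the azide, and C4-C8, the triple bond of the alkyne, all stay on as ring bonds.

The one change is on the alkyne. In the (methoxycarbonyl)methyl member, the methylene on C4 carries a (methoxycarbonyl)methyl group, a methylene joined to the carbonyl carbon of a methyl ester. In the methoxymethyl member, that methylene carries a methoxymethyl group, a methylene joined to the oxygen of a methyl ether. Between either group and C4, which takes the new bond to N7, stands that one methylene, so the group sits further off, neither on a reacting atom nor next to one.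

The products are triazoles, with the ethyl group on N7, a hydrogen on C8, and the intact chain on the neighbouring ring atom C4, ending in the ester in the (methoxycarbonyl)methyl member and in the ether in the methoxymethyl member.

Every barrier below is an electronic energy at B3LYP-D3(BJ)/def2-SVP; the zero of both barriers is the separated molecules; both media use one set of geometries, optimised in the gas phase; gaps of 1.0 kcal/mol or less are left uncalled.

In the gas phase one finds a barrier of 12.6 kcal/mol for the (methoxycarbonyl)methyl member and of 14.4 kcal/mol for the methoxymethyl member; between the two lies a gap of 1.8 kcal/mol, the (methoxycarbonyl)methyl member being the lower.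

In a conductor-like polarizable continuum model of toluene the barrier is 14.2 kcal/mol for the (methoxycarbonyl)methyl member and 15.4 kcal/mol for the methoxymethyl member, a gap of 1.2 kcal/mol with the (methoxycarbonyl)methyl member as the lower.

Going from the gas phase to the conductor-like model of toluene, the barrier of the (methoxycarbonyl)methyl member moves by +1.6 kcal/mol, that of the methoxymethyl member by +1.0 kcal/mol: the gap (the methoxymethyl member's barrier less the (methoxycarbonyl)methyl member's) goes from +1.8 kcal/mol to +1.2 kcal/mol and so moves by 0.6 kcal/mol.

Taking the counted pairs of the class together, 420 pairs of 327 reactions, a single barrier moves by a median of 1.2 kcal/mol, the gap of a pair by a median of 0.2 kcal/mol, signs left aside; eight of ten gaps stay within 0.5 kcal/mol; where the gap is called in the gas phase, in 226 pairs, the order holds in the conductor-like model of toluene in 201, turns in none and is too close to call in 25; the count takes in this pair too.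

Turning to a further pair of the class, the estimate of the gap in the conductor-like model of toluene is the gap in the gas phase, to within 0.5 kcal/mol in eight cases of ten; the barriers themselves move at least twice as far: 1.2 kcal/mol in the median against 0.2 kcal/mol; what is counted is what the change of medium does to a pair's gap, not the error of the continuum model.

With 0.6 kcal/mol, the move of this pair's gap lies beyond the allowance of 0.5 kcal/mol; the order of the two holds, with the (methoxycarbonyl)methyl member the lower in the gas phase as in the conductor-like model of toluene.

How often such an estimate holds was counted on some computed cases of the class; for further cases it may hold less often.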